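`C[N+:5](=[CH2:9])[N-:7]C(=O)C(F)(F)F.COC(=O)O[CH:6]=[CH2:3]>>COC(=O)O[C@H:6]1[CH2:9][N:5](C)[N:7](C(=O)C(F)(F)F)[CH2:3]1`

`C[N+:5](=[CH2:9])[N-:7]C(=O)C(F)(F)F.C1CC1[CH:6]=[CH2:3]>>C[N:5]1[CH2:9][C@H:6](C2CC2)[CH2:3][N:7]1C(=O)C(F)(F)F`

Taken from left to right as drawn, each of the two reactions is a 1,3-dipolar cycloaddition of an azomethine imine to an alkene.

Single change between the two structures: the group on C6, methoxycarbonyloxy in the methoxycarbonyloxy member, cyclopropyl in the cyclopropyl member. On the left-hand side each member has two molecules. One is the azomethine imine, common to both: N5 carries the positive charge, a methyl group and a double bond to the methylene carbon C9, while N7 carries the negative charge and the trifluoroacetyl group. The other is the alkene, with its double bond between C6 and the terminal methylene carbon C3. On the right-hand side each member has one molecule, a saturated five-membered ring with two neighbouring nitrogen atoms. The ring order, starting at N5, is C9, C6, C3, N7. The formal charges on N5 and N7 are gone. New in both reactions are C9-C6 and N7-C3, so two bonds form. C9-N5 drops to a single bond, and C6-C3 drops to a single bond. The changed group sits directly on C6, an atom whose bonds change: on an alkene carbon on the left-hand side, on a ring carbon between C9 and C3 on the right-hand side. The methoxycarbonyloxy group is joined to C6 through an oxygen atom, the cyclopropyl group through one of its ring carbons.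

Lower means more negative or less positive, and a lower member is named only where the two differ by more than 1.0 kcal/mol; in the solvent model no structure is relaxed again: reactants and products stand as optimised in the gas phase; a reaction energy is, for both members, the difference between the separate, relaxed molecules of the two sides, left-hand side subtracted from right-hand side; only the medium changes; the reaction energies stay electronic and at B3LYP-D3(BJ)/def2-SVP.

In the gas phase the reaction energy of the methoxycarbonyloxy member is -46.1 kcal/mol and that of the cyclopropyl member -43.4 kcal/mol; the two differ by 2.7 kcal/mol, with the methoxycarbonyloxy member the lower.

In a conductor-like polarizable continuum model of toluene the methoxycarbonyloxy member shows a reaction energy of -43.8 kcal/mol, the cyclopropyl member one of -41.0 kcal/mol, so that the methoxycarbonyloxy member lies 2.8 kcal/mol lower.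

On paper, the cyclopropyl member's reaction forwards and the methoxycarbonyloxy member's backwards add up to an exchange, whose energy is the cyclopropyl member's reaction energy less the methoxycarbonyloxy member's.

As the medium changes, the methoxycarbonyloxy member's reaction energy shifts by +2.3 kcal/mol, the cyclopropyl member's by +2.4 kcal/mol; with its sign, the difference is +2.7 kcal/mol before and +2.8 kcal/mol after the change, 0.1 kcal/mol apart.

For 288 counted pairs from 303 reactions of the class, the median sizes are 2.9 kcal/mol for the shift of a reaction energy and 0.4 kcal/mol for the change of a difference; in eight pairs out of ten the change stays at 0.8 kcal/mol or less; for the 200 pairs that can be ranked in the gas phase, the ranking in the conductor-like model of toluene is the same in 184, reversed in none and too close to call in 16; the pairs counted for the class include this pair.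

For a pair of the class that was not counted, the difference in the conductor-like model of toluene can be put equal to the one in the gas phase, a rule that is off by 0.8 kcal/mol or less eight times out of ten; of the 200 ranked pairs the ranking survives in 184; single reaction energies are shifted at least twice as much, 2.9 kcal/mol against 0.4 kcal/mol in the median; the counts compare one setting with the other and give no verdict on the continuum model.

This pair's own difference changes by 0.1 kcal/mol between the two settings, within the rule's 0.8 kcal/mol; the methoxycarbonyloxy member stays the lower member, in the gas phase and in the conductor-like model of toluene.

How often such an estimate holds was counted on some computed cases of the class; for further cases it may hold less often.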